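`C=C(C(=O)NC)/[CH:9]=[CH:4]\[CH:7]=[CH:1]/[CH3:8]`

Let us look at the board before we think about any energy. C8 is a methyl carbon at one end of the chain, it carries H8, and it is attached to C1. At the other end stands C9, a chain carbon bonded to the carbon that bears the amide group and a methylene end. Between them, C1 is doubly bonded to C7, C7 is singly bonded to C4, and C4 is doubly bonded to C9. We write the step out: `C=C(C(=O)NC)/[CH:9]=[CH:4]\[CH:7]=[CH:1]/[CH3:8]>>C=C(C(=O)NC)[CH2:9]/[CH:4]=[CH:7]\[CH:1]=[CH2:8]`.

The step drawn here, read from left to right, is a [1,5]-sigmatropic hydrogen shift.

Reading the two sides, H8-C8 breaks and H8-C9 forms. C8-C1 rises to a double bond and C7-C4 rises to a double bond, while C1-C7 drops to a single bond and C4-C9 drops to a single bond.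

How high should this climb be? The forecaster reasoned that the two cis double bonds curl the chain and bring C8 and C9 close, so that no costly rotation would be needed, but the premise is mistaken: only the cis geometry of C1-C7 helps bring them close, and only once the diene has turned s-cis about C7-C4. It reasoned that a strong carbon-hydrogen bond must be giving way while the new one is still forming, and that the carbon framework must bend. The conjugating group on C9 should spread the partial radical or anionic character at the ends of the array, and that should ease the barrier somewhat.

And where should the step end? The forecaster pictured the reactant as one conjugated run from the amide-bearing double bond through to C1, with the methyl group making an internal, more substituted alkene. A saturated C9 in the product would insulate the amide-bearing alkene from the new diene, and that diene would be terminal and less substituted. The forecaster concluded that these losses would make the step uphill.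

Now we need numbers. Unless something else is named, an energy here is an electronic energy at ωB97M-V/def2-TZVP on geometries from B3LYP-D3(BJ)/def2-SVP in the gas phase and a barrier is counted from the reactant at its lowest located minimum. The calculation gives a barrier that comes to 40.7 kcal/mol above the reactant at its lowest located minimum, in electronic energy at ωB97M-V/def2-TZVP//B3LYP-D3(BJ)/def2-SVP in the gas phase. The blind forecast of 35.0 kcal/mol for the barrier in electronic energy above the reactant at its lowest located minimum at ωB97M-V/def2-TZVP//B3LYP-D3(BJ)/def2-SVP in the gas phase lies 5.7 kcal/mol under the calculated value.

Next we ask where the count starts. Taken from the other starting point, the same saddle point carries a barrier that comes to 37.5 kcal/mol above the minimum at the reactant end of the path, in electronic energy at ωB97M-V/def2-TZVP//B3LYP-D3(BJ)/def2-SVP in the gas phase.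

Then we keep the geometries and change the method. Side by side, the barrier in electronic energy above the reactant at its lowest located minimum in the gas phase, always with the saddle point and the minima on both sides as optimised at B3LYP-D3(BJ)/def2-SVP, comes to 38.1 kcal/mol at B3LYP-D3(BJ)/def2-SVP, 36.4 kcal/mol at PBE0-D3(BJ)/def2-SVP, 37.2 kcal/mol at PBE0-D3(BJ)/def2-TZVP and 40.7 kcal/mol at ωB97M-V/def2-TZVP. Against the geometry's own level, from B3LYP-D3(BJ)/def2-SVP to PBE0-D3(BJ)/def2-SVP//B3LYP-D3(BJ)/def2-SVP the barrier, counted from the reactant at its lowest located minimum, falls by 1.7 kcal/mol; both barriers are in electronic energy in the gas phase. With the same reference, from B3LYP-D3(BJ)/def2-SVP to PBE0-D3(BJ)/def2-TZVP//B3LYP-D3(BJ)/def2-SVP the barrier, counted from the reactant at its lowest located minimum, moves by 0.9 kcal/mol: the two values count as about the same; both barriers are in electronic energy in the gas phase.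

We add the continuum media at the end. For acetonitrile, going from the gas phase to a conductor-like polarizable continuum model of acetonitrile at B3LYP-D3(BJ)/def2-SVP, in electronic energy, moves the barrier, counted from the reactant at its lowest located minimum, by 0.2 kcal/mol: the two values count as about the same, and going from the gas phase to the SMD (solvation model based on density) continuum model of acetonitrile at B3LYP-D3(BJ)/def2-SVP, in electronic energy, moves the barrier, counted from the reactant at its lowest located minimum, by 0.0 kcal/mol: the two values count as about the same. For toluene, going from the gas phase to a conductor-like polarizable continuum model of toluene at B3LYP-D3(BJ)/def2-SVP, in electronic energy, moves the barrier, counted from the reactant at its lowest located minimum, by 0.1 kcal/mol: the two values count as about the same, and going from the gas phase to the SMD (solvation model based on density) continuum model of toluene at B3LYP-D3(BJ)/def2-SVP, in electronic energy, moves the barrier, counted from the reactant at its lowest located minimum, by 0.2 kcal/mol: the two values count as about the same.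

Finally we look at where the step leads. The path ends with a reaction energy that comes to 1.8 kcal/mol between the minima at the two ends of the path, in electronic energy at ωB97M-V/def2-TZVP//B3LYP-D3(BJ)/def2-SVP in the gas phase. The step has a reaction energy that comes to 1.8 kcal/mol between the reactant and the product, each at its lowest located minimum, in electronic energy at ωB97M-V/def2-TZVP//B3LYP-D3(BJ)/def2-SVP in the gas phase. The geometry's own level gives a reaction energy that comes to 3.0 kcal/mol between the minima at the two ends of the path, in electronic energy at B3LYP-D3(BJ)/def2-SVP in the gas phase. The blind forecast of 6.0 kcal/mol for the reaction energy in electronic energy between the reactant and the product, each at its lowest located minimum at ωB97M-V/def2-TZVP//B3LYP-D3(BJ)/def2-SVP in the gas phase lies 4.2 kcal/mol over the calculated value.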